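`FC(F)(COc1c(CNC(c2[n:1][n:7]([c:2]([CH:5]3CC3)c2Br)-[c:6]2[cH:8]ccc[c:4]2[F:9])=O)cccc1)F`

The bond N7-C6 is the part that moves: it joins the substituted nitrogen of a pyrazole ring to a benzene ring that carries a fluorine on C4. `FC(F)(COc1c(CNC(c2[n:1][n:7]([c:2]([CH:5]3CC3)c2Br)-[c:6]2[cH:8]ccc[c:4]2[F:9])=O)cccc1)F` The two rings turn about this bond, while the cyclopropyl on C2 and the bromine on the neighbouring ring carbon travel with the pyrazole. The carboxamide arm, with its substituted benzyl group, stays remote from the axis. What happens here is the passage of two linked aromatic rings through one plane. Of the four atoms beside the axis, N1 is bare, C2 bears a branched alkyl carbon, C8 bears a hydrogen and C4 bears a fluorine. The source of the coordinates and energies is the neural network potential OrbMol v2.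

The forecaster, holding only the drawing and the motion, took this crossing to be the easier of the two planar arrangements, because the cyclopropyl on C2 met only the small H8 while F9 sat beside the bare N1. The opposite arrangement, the forecaster reasoned, would press cyclopropyl against fluorine and cost far more. Two penalties still remained: the cyclopropyl methine, with H5 directed towards the aryl ring, crowded H8, although the wide exterior angles of the five-membered ring softened that contact, and the in-plane lone pair on N1 pointed at the lone pairs of F9. Conjugation regained across N7-C6 was judged to offset only a small part of this cost, as an aryl group on a pyrazole nitrogen gains little from it. The bromine and the carboxamide were thought to act only weakly, though the bromine was taken to stiffen the cyclopropyl and limit how far it could turn aside. The forecaster therefore looked for a clearly twisted minimum, opened slightly beyond a simple methyl analogue, and for a modest barrier equal to the steric and lone-pair penalties minus the small conjugation gain.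

The calculation traces the crossing first through the ring planes. The angle between the two ring planes goes from about 55° at the start to 7° at the transition state and to about 65° at the end. The guess of 60° for the twist at the start was about 5° too wide. In the flat form C2 lines up with C8, and N1 with C4. At the saddle point the torsion C2-N7-C6-C4 comes to -169°. Where C2 passes C8, H5···H8 closes to 2.28 Å at the saddle point, and on the edge where N1 faces C4, the closest contact at the saddle point is N1···F9 at 2.54 Å. N7-C6 moves from 1.42 Å through 1.43 Å in the transition structure to 1.42 Å, while the angle N7-C6-C4 goes from 121° through 122° in the transition structure to 120°. The potential was built to copy ωB97M-V/def2-TZVPD. The energy profile comes from that same calculation. The measure is gas-phase electronic energy, from the starting form. The crossing demands a 9.6 kcal/mol barrier and leaves 8.4 kcal/mol for the reverse step. The barrier belongs to a single starting conformer. The guess for the barrier, 5.0 kcal/mol, turned out 4.6 kcal/mol too low. The step ends 1.2 kcal/mol above its start. A second flat form, C2 beside C4, was left out.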